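In `Cl[c:6]1o[cH:1][cH:3][cH:8]1` the chlorine sits on C6, one of the two ring carbons bonded to the ring oxygen, and the other such carbon, C1, carries a hydrogen. C8 and C3 lie between these two termini. In `COC(=O)[C:7](Cl)=[CH2:9]` the alkene carbon C7 bears both a chlorine and the ester group, and C9 is a methylene end. Each furan terminus must take up one alkene carbon, and two pairings are possible. In the meta pairing C6-C9 and C1-C7 form, as in `Cl[c:6]1o[cH:1][cH:3][cH:8]1.COC(=O)[C:7](Cl)=[CH2:9]>>COC(=O)[C@:7]1(Cl)[C@H:1]2O[C@:6](Cl)([CH:8]=[CH:3]2)[CH2:9]1`. In the ortho pairing C6-C7 and C1-C9 form, as in `Cl[c:6]1o[cH:1][cH:3][cH:8]1.COC(=O)[C:7](Cl)=[CH2:9]>>COC(=O)[C@:7]1(Cl)[C@@:6]2(Cl)O[C@H:1]([CH:3]=[CH:8]2)[CH2:9]1`. In both pairings C8-C3 rises to a double bond, and C6-C8, C3-C1 and C7-C9 drop to single bonds. Each pairing comes as an endo and an exo path, which makes four paths with the same starting structures. All four have the ester carbonyl group s-cis to the C7-C9 double bond, and at each transition state the reacting atoms form a ring of six atoms.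

From the structures, one would expect the furan to act as the electron-rich partner and the alkene as the electron-poor one. The forecaster reasoned that the chlorine on C6 would donate a lone pair into the ring and enrich C1. It reasoned that the ester and the chlorine would withdraw from C7 and leave C9 as the most electrophilic site. The forecaster expected that C1 to C9 would be the natural first bond. The forecaster judged that the ortho paths would have lower barriers than the meta paths, where the polarity of the partners should be mismatched. The forecaster reasoned that the endo arrangement would gain a small stabilization from the ester and the developing diene system. The forecaster expected that endo would edge out exo within each pairing by a margin smaller than the gap between ortho and meta.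

The level is ωB97M-V/def2-TZVP//B3LYP-D3(BJ)/def2-SVP in the gas phase and the energies are given in electronic energy, unless something else is named; a barrier is counted from the separated molecules. On the four barriers: the blind forecast that the barriers would rise in the order the endo ortho path, the exo ortho path, the endo meta path and the exo meta path stays open: the calculation does not settle it: in rising order of the barrier in electronic energy above the separated molecules at ωB97M-V/def2-TZVP//B3LYP-D3(BJ)/def2-SVP in the gas phase: the endo ortho path, 17.9 kcal/mol, and the endo meta path, 18.1 kcal/mol, and the exo ortho path, 18.2 kcal/mol, and the exo meta path, 18.8 kcal/mol, about the same.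

The structures of the four transition states come next. The bond orders are of Wiberg's kind, in the IAO basis and the charges are IAO charges, at B3LYP-D3(BJ)/def2-SVP. The transition state is central in all four paths. How far have the two new bonds come on each path? On the endo meta path, C6-C9 stands at 55% of its change in bond order at the transition state of the endo meta path, and C1-C7 stands at 30% of its change in bond order. C6-C9 is further along than C1-C7 at the transition state of the endo meta path. At the atoms of C6-C9 this path has C6 with a charge of 0.17 e at the transition state of the endo meta path and C9 with a charge of -0.26 e.

The endo ortho path pairs the atoms the other way. There, C6-C7 stands at 22% of its change in bond order at the transition state of the endo ortho path, and C1-C9 stands at 61% of its change in bond order. At the transition state of the endo ortho path, C6-C7 is less advanced than C1-C9. At the atoms of C1-C9 the calculation places C1 with a charge of 0.06 e at the transition state of the endo ortho path and C9 with a charge of -0.25 e.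

The exo ortho path forms the same two bonds: C6-C7 stands at 24% of its change in bond order at the transition state of the exo ortho path, and C1-C9 stands at 60% of its change in bond order. C1-C9 is further along than C6-C7 at the transition state of the exo ortho path. Its atoms of C1-C9 carry C1 with a charge of 0.07 e at the transition state of the exo ortho path and C9 with a charge of -0.25 e.

The exo meta path returns to the meta pairing: C6-C9 stands at 56% of its change in bond order at the transition state of the exo meta path, and C1-C7 stands at 28% of its change in bond order. At the transition state of the exo meta path, C6-C9 is further along than C1-C7. Its atoms of C6-C9 carry C6 with a charge of 0.18 e at the transition state of the exo meta path and C9 with a charge of -0.26 e.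

Now the barriers again, path against path. The barrier in electronic energy above the separated molecules at ωB97M-V/def2-TZVP//B3LYP-D3(BJ)/def2-SVP in the gas phase of the endo meta path and that of the endo ortho path lie 0.2 kcal/mol apart, which counts as about the same. The endo ortho path and the endo meta path lie too close to name a winner. Across the series the calculation has a range of 0.9 kcal/mol between the lowest and the highest value of the barrier in electronic energy above the separated molecules at ωB97M-V/def2-TZVP//B3LYP-D3(BJ)/def2-SVP in the gas phase in the series.

The geometry calculation supplies a second set of barriers. The endo meta path has a barrier on the endo meta path of 13.9 kcal/mol in electronic energy above the separated molecules at B3LYP-D3(BJ)/def2-SVP in the gas phase. The endo ortho path shows a barrier on the endo ortho path of 12.4 kcal/mol in electronic energy above the separated molecules at B3LYP-D3(BJ)/def2-SVP in the gas phase. The exo ortho path comes to a barrier on the exo ortho path of 12.3 kcal/mol in electronic energy above the separated molecules at B3LYP-D3(BJ)/def2-SVP in the gas phase. The exo meta path has a barrier on the exo meta path of 14.2 kcal/mol in electronic energy above the separated molecules at B3LYP-D3(BJ)/def2-SVP in the gas phase.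

The products remain to be compared. For the four adducts, in rising order of the reaction energy in electronic energy between the separate, relaxed molecules of the two sides at ωB97M-V/def2-TZVP//B3LYP-D3(BJ)/def2-SVP in the gas phase: the endo meta path, -17.7 kcal/mol, and the exo meta path, -17.6 kcal/mol, about the same; the endo ortho path, -15.1 kcal/mol, and the exo ortho path, -14.6 kcal/mol, about the same.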